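In the reaction `CC[C:6]#[N+:2][CH2-:1].C[C:7]1=[CH:8]C1>>CC[C:6]1=[N:2][CH2:1][C@@:7]2(C)C[C@@H:8]12`, an ethyl group sits on C6 and a methyl group on C7, while C8 bears one hydrogen and C1 is a methylene end. As drawn, from left to right, this step is a 1,3-dipolar cycloaddition of a nitrile ylide to an alkene. The nitrile ylide `[CH2-:1][N+:2]#[C:6]CC` is an open chain with a triple bond between C6 and N2, a formal positive charge on N2 and a formal negative charge on C1. The alkene `C[C:7]1=[CH:8]C1` is a cyclopropene, with its double bond between C7 and C8 inside the three-membered ring. The product `CC[C:6]1=[N:2][CH2:1][C@@:7]2(C)C[C@@H:8]12` is a single neutral molecule with no formal charges. Two bonds form: C6-C8 and C1-C7. C7-C8 drops to a single bond, and the triple bond between C6 and N2 appears as a double bond. The product is bicyclic: a five-membered ring containing the nitrogen shares one edge with a three-membered ring. C7 and C8 are the shared atoms and are drawn as stereocentres, C7 with its methyl group and C8 with its hydrogen. Each reaction energy is the difference between the separate, relaxed molecules of the two sides: what the product side has, less what the reactant side has; the level is B3LYP-D3(BJ)/def2-SVP in the gas phase, for geometries and harmonic frequencies too; in this class two molecules become one. This step's reaction energy: -95.9 kcal/mol in electronic energy, -89.4 kcal/mol with zero-point energy; the correction is +6.5 kcal/mol. Zero-point energy is what vibrations hold even at absolute zero; where two molecules join, part of their translation and rotation turns into new vibrations, which add to the product side's zero-point energy. Class aside, over 22,029 computed steps in which two molecules become one, none larger than 28 non-hydrogen atoms, +4.5 kcal/mol is the median correction, and from +3.4 kcal/mol to +5.6 kcal/mol lie four in five; without a class to go by, the estimate is the electronic reaction energy plus 4.5 kcal/mol, give or take 1.1 kcal/mol. That margin comes from the classes counted, most of them cycloadditions, and holds less often outside them. In this one class 262 steps are counted: median correction +6.1 kcal/mol, four fifths of them between +5.6 kcal/mol and +6.6 kcal/mol; this step lies inside that range. Knowing the class sharpens the estimate: add 6.1 kcal/mol to the electronic reaction energy of a further step to reach the one with zero-point energy, margin 0.5 kcal/mol (how far that range reaches from its median); such a margin covers the correction alone and says nothing of how accurate either reaction energy is. For this step the coarser estimate is -91.4 kcal/mol, the computed value -89.4 kcal/mol: 2.0 kcal/mol away, outside the coarser rule's margin of 1.1 kcal/mol. Worked with the class's median, -95.9 kcal/mol plus 6.1 kcal/mol comes to -89.8 kcal/mol, 0.4 kcal/mol from the computed -89.4 kcal/mol, inside the class's margin of 0.5 kcal/mol; here the class's rule comes nearer.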